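`CO[C:4]1=[N:8][C@H:2](c2cccc(C#N)c2)[CH2:5]1`

The bonds to watch in this step are C5-C2, C5-C4, N8-C2 and C4-N8: `CO[C:4]1=[N:8][C@H:2](c2cccc(C#N)c2)[CH2:5]1>>CO[C:4](/[N:8]=[CH:2]/c1cccc(C#N)c1)=[CH2:5]`. C5-C2 breaks. C5-C4 rises to a double bond, N8-C2 rises to a double bond, and C4-N8 drops to a single bond.

Reading the drawing the way I read any substrate, I see a four-membered ring made of one nitrogen and three carbons, and it opens into a chain. Every bond in the product joins atoms that were already joined in the ring. The methoxy group stays on C4, and the benzene ring with the cyano group stays on C2. C2 is a stereocentre as drawn and is no longer one in the product. The product has two double bonds, at C5-C4 and N8-C2, with C4-N8 between them as a single bond.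

As drawn, from left to right, this step is a four-electron ring opening of a 1-azetine.

When someone quotes me a barrier for a step like this, I have a few questions. How high is the saddle point between these two structures? Does that height stay put when the method used for the energy is swapped? What happens to it when the surroundings of the molecule change? And where does the step end, measured against its start?

To fix the ground rules for the numbers, the level is ωB97M-V/def2-TZVP//B3LYP-D3(BJ)/def2-SVP in the gas phase and the energies are given in electronic energy, unless something else is named; a barrier is counted from the reactant at its lowest located minimum.

This step has a barrier of 34.7 kcal/mol in electronic energy above the reactant at its lowest located minimum at ωB97M-V/def2-TZVP//B3LYP-D3(BJ)/def2-SVP in the gas phase.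

Next I keep the same geometries and swap the method used for the energy. Side by side, the barrier in electronic energy above the reactant at its lowest located minimum in the gas phase, always with the saddle point and the minima on both sides as optimised at B3LYP-D3(BJ)/def2-SVP, comes to 29.5 kcal/mol at B3LYP-D3(BJ)/def2-SVP, 28.4 kcal/mol at B3LYP-D3(BJ)/def2-TZVP, 34.0 kcal/mol at M06-2X/def2-TZVP, 36.3 kcal/mol at ωB97X-D/def2-SVP and 34.7 kcal/mol at ωB97M-V/def2-TZVP.

I also want each of those read against the method that produced the geometries, and three of the swaps can be read that way. Take the first one: in electronic energy in the gas phase, the change from B3LYP-D3(BJ)/def2-SVP to B3LYP-D3(BJ)/def2-TZVP//B3LYP-D3(BJ)/def2-SVP lowers the barrier, counted from the reactant at its lowest located minimum, by 1.1 kcal/mol. For the second, in electronic energy in the gas phase, the change from B3LYP-D3(BJ)/def2-SVP to M06-2X/def2-TZVP//B3LYP-D3(BJ)/def2-SVP raises the barrier, counted from the reactant at its lowest located minimum, by 4.5 kcal/mol. For the third, in electronic energy in the gas phase, the change from B3LYP-D3(BJ)/def2-SVP to ωB97X-D/def2-SVP//B3LYP-D3(BJ)/def2-SVP raises the barrier, counted from the reactant at its lowest located minimum, by 6.8 kcal/mol.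

The last question on the height is what the surroundings of the molecule do to it. In the first case, going from the gas phase to a conductor-like polarizable continuum model of acetonitrile at B3LYP-D3(BJ)/def2-SVP, in electronic energy, moves the barrier, counted from the reactant at its lowest located minimum, by 0.9 kcal/mol, which counts as about the same. In the second, going from the gas phase to the SMD (solvation model based on density) continuum model of acetonitrile at B3LYP-D3(BJ)/def2-SVP, in electronic energy, raises the barrier, counted from the reactant at its lowest located minimum, by 1.7 kcal/mol. In the third, going from the gas phase to a conductor-like polarizable continuum model of toluene at B3LYP-D3(BJ)/def2-SVP, in electronic energy, moves the barrier, counted from the reactant at its lowest located minimum, by 0.4 kcal/mol, which counts as about the same. In the fourth, going from the gas phase to the SMD (solvation model based on density) continuum model of toluene at B3LYP-D3(BJ)/def2-SVP, in electronic energy, raises the barrier, counted from the reactant at its lowest located minimum, by 1.1 kcal/mol.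

That leaves the far end of the path, the open chain.

The calculation reports a -0.6 kcal/mol reaction energy in electronic energy between the minima at the two ends of the path at B3LYP-D3(BJ)/def2-SVP in the gas phase.

The path closes with a 6.0 kcal/mol reaction energy in electronic energy between the minima at the two ends of the path at ωB97M-V/def2-TZVP//B3LYP-D3(BJ)/def2-SVP in the gas phase.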